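`C[C:2]#[N+:5][O-:8].C1C[C:6](=[O:4])C1>>C[C:2]1=[N:5][O:8][C:6]2(CCC2)[O:4]1`

`[CH:2]#[N+:5][O-:8].C1C[C:6](=[O:4])C1>>C1C[C:6]2(C1)[O:8][N:5]=[CH:2][O:4]2`

Each of the two reactions drawn here, read from left to right, is a 1,3-dipolar cycloaddition of a nitrile oxide to a carbonyl group.

The single change between the two structures is the group on C2: the methyl member carries a methyl group there, the hydrogen member a hydrogen atom. C2 is the carbon of the nitrile oxide, a chain of C2, N5 and O8 with a positive charge drawn on N5 and a negative one on O8. The partner in both members is cyclobutanone, a four-membered ring whose carbonyl carbon C6 bears the oxygen O4. Two bonds form in each reaction: C2-O4 and O8-C6. The changed group therefore sits directly on an atom that gains a bond. O4-C6 drops to a single bond, and C2-N5, drawn triple in the nitrile oxide, is drawn double in the product. Each product is a five-membered ring of C2, N5, O8, C6 and O4, which shares C6 with the four-membered ring as a spiro centre.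

The barriers are given at B3LYP-D3(BJ)/def2-SVP, in the gas phase, all of them; no structure is optimised anew for the other kind of energy: geometries and harmonic frequencies are those of B3LYP-D3(BJ)/def2-SVP; two barriers that lie 1.0 kcal/mol or less apart count as too close to call; for either member a barrier is the height above the separated molecules; a free energy here means 298.15 K and an ideal gas at 1 atm for every molecule; two freely moving molecules have become one body at the saddle point, which trades translation and rotation for vibration, and the free energy counts this trade where the electronic energy does not.

In electronic energy, the methyl member has a barrier of 10.7 kcal/mol and the hydrogen member one of 14.4 kcal/mol; between the two lies a gap of 3.7 kcal/mol, the methyl member being the lower.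

In free energy one finds a barrier of 24.0 kcal/mol for the methyl member and of 27.9 kcal/mol for the hydrogen member; between the two lies a gap of 3.9 kcal/mol, the methyl member being the lower.

From electronic energy to free energy the methyl member's barrier moves by +13.3 kcal/mol and the hydrogen member's by +13.5 kcal/mol; the hydrogen member's barrier less the methyl member's makes a gap of +3.7 kcal/mol before the change and of +3.9 kcal/mol after, a move of 0.2 kcal/mol.

Taking the counted pairs of the class together, 38 pairs of 39 reactions, a barrier's move has a median size of 13.4 kcal/mol, a gap's move one of 0.6 kcal/mol, and eight of ten gaps move by no more than 1.4 kcal/mol; of the 33 pairs whose gap is called in electronic energy, the order in free energy is the same in 28, the reverse in none and too close to call in 5; this pair is among those counted.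

Should a further pair of this class come up, take the gap in electronic energy as the estimate of the gap in free energy, usually to within 1.4 kcal/mol; a barrier by itself moves by 13.4 kcal/mol in the median, at least twice as far as a gap (0.6 kcal/mol); these numbers are on the change of the kind of energy alone, not on how true the harmonic treatment is.

Here the gap moves by 0.2 kcal/mol, which is within the allowance of 1.4 kcal/mol; the order of the two holds, with the methyl member the lower in electronic energy as in free energy.

How often such an estimate holds was counted on some computed cases of the class; for further cases it may hold less often.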